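In `C=[C:5](N)/[C:3]([OH:8])=[CH:6]/C(=O)O>>[H]/[O+:8]=[C-:3]\[CH:6](C(=O)O)[C:5](=C)N`, C5-C6 forms and C3-C5 breaks: how far apart do the barriers of this step lie in two calculations on one set of geometries, where does the step stand among its like, and what allowance goes with a next step of its class? The class of this step gathers steps that start from one molecule, drawn from a public data set and recomputed alike, in each of which, as here, a carbon-carbon bond forms, a carbon-carbon bond breaks, a carbon-oxygen single bond becomes a double bond and a carbon-carbon double bond becomes a single bond. Of a structure only the changing bonds, and which of them have an atom in common, decide on membership; 10 non-hydrogen atoms is the largest member's size. The reactant is an open-chain diene whose four-carbon backbone runs from a methylene end through C5 and C3 to C6. One of its double bonds joins the methylene end to C5, and the other is C3-C6. C5 carries an amino group, C3 carries the hydroxyl oxygen O8, and C6 carries one hydrogen and a carboxylic acid group. At the saddle point, C3, C5 and C6 form a ring of three atoms, and O8 lies outside it. In the product, C3-O8 has risen to a double bond and C3-C6 has dropped to a single bond. C6 now bears C5 in addition to C3, its hydrogen and the carboxylic acid group. C3 bears only O8 and C6 and is drawn with a negative formal charge, while O8 bears a hydrogen and is drawn with a positive formal charge. Gas phase, electronic energies, barriers from the minimum at the reactant end of the path; the geometries come from B3LYP-D3(BJ)/def2-SVP. This step's barrier is 83.7 kcal/mol at B3LYP/def2-SVP and 82.9 kcal/mol at B3LYP-D3(BJ)/def2-SVP: it moves by -0.8 kcal/mol. The 73 steps of its class computed alike show -0.4 kcal/mol in the median for that change, eight of ten between -0.9 kcal/mol and +0.3 kcal/mol: this step lies inside that span. In the median the class hardly moves, by -0.4 kcal/mol: what matters is the allowance; for a next step computed alike expect the barrier at B3LYP-D3(BJ)/def2-SVP within 0.7 kcal/mol of its barrier at B3LYP/def2-SVP plus the class's median: in the class itself that held for eight of ten or more of the steps. With nothing added this step's barriers at B3LYP/def2-SVP and at B3LYP-D3(BJ)/def2-SVP lie 0.8 kcal/mol apart; the sum with the median, 83.3 kcal/mol, is 0.4 kcal/mol off, within the allowance. This step is itself among the 73 steps counted.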